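`Fc1ccc([C:5]([CH:3]=[CH2:8])=[CH2:7])cc1.FC(F)[CH:1]=[O:4]`

C7-C1 and C8-O4 are the two bonds to make in `Fc1ccc([C:5]([CH:3]=[CH2:8])=[CH2:7])cc1.FC(F)[CH:1]=[O:4]>>Fc1ccc([C:5]2=[CH:3][CH2:8][O:4][C@H:1](C(F)F)[CH2:7]2)cc1`. C1-O4 drops to a single bond, C7-C5 drops to a single bond, and C3-C8 drops to a single bond, while C5-C3 rises to a double bond. The step drawn here, read from left to right, is a hetero-Diels-Alder reaction of a diene with a heterodienophile.

Reading the drawing: the diene is `[CH2:8]=[CH:3][C:5](=[CH2:7])c1ccc(F)cc1`, with the fluorophenyl group on C5, and the heterodienophile is `[O:4]=[CH:1]C(F)F`, whose carbonyl carbon C1 carries the difluoromethyl group. The diene's end carbon C7 gets joined to C1, and its other end carbon C8 gets joined to O4. The product `Fc1ccc([C:5]2=[CH:3][CH2:8][O:4][C@H:1](C(F)F)[CH2:7]2)cc1` has a six-membered ring running C1, C7, C5, C3, C8, O4, with the double bond now between C5 and C3.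

The saddle point and the minima on both sides were optimised at B3LYP-D3(BJ)/def2-SVP. At the saddle point the reacting atoms form a ring of six atoms, and the shape is endo. Both B3LYP/def2-SVP and M06-2X/6-311+G(d,p) are single points on those same structures. Things to pin down for later, for this one saddle point: how high is the barrier at the geometry's own level? What happens to it when the dispersion term is taken away? How far from it does M06-2X/6-311+G(d,p) stand? And where does the reaction energy land at each of the three levels?

Convention for these notes: unless something else is named, barriers are counted from the separated molecules and given in electronic energy, in the gas phase, at B3LYP-D3(BJ)/def2-SVP.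

Shifts before barriers, starting with the dispersion term. At B3LYP-D3(BJ)/def2-SVP, in electronic energy, the D3(BJ) dispersion term lowers the barrier, counted from the separated molecules, by 7.6 kcal/mol. Next comes the third level, with another functional and another basis set. With B3LYP-D3(BJ)/def2-SVP as the reference, M06-2X/6-311+G(d,p)//B3LYP-D3(BJ)/def2-SVP gives a barrier, counted from the separated molecules, that is 5.2 kcal/mol higher, in electronic energy in the gas phase.

Now the barriers themselves, in that same order, opening with the geometry's own level. Level after level on the same structures (the saddle point and the minima on both sides, from B3LYP-D3(BJ)/def2-SVP), the barrier in electronic energy above the separated molecules in the gas phase reads 10.1 kcal/mol at B3LYP-D3(BJ)/def2-SVP, 17.7 kcal/mol at B3LYP/def2-SVP and 15.3 kcal/mol at M06-2X/6-311+G(d,p).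

Now the other end of the path, the relaxed product against the separated molecules. Closing the ring comes with a -36.8 kcal/mol reaction energy between the separate, relaxed molecules of the two sides, in electronic energy at B3LYP-D3(BJ)/def2-SVP in the gas phase. The same ring closure carries a -31.7 kcal/mol reaction energy between the separate, relaxed molecules of the two sides, in electronic energy at B3LYP/def2-SVP//B3LYP-D3(BJ)/def2-SVP in the gas phase. For the third level of the series, the same product stands at a -37.3 kcal/mol reaction energy between the separate, relaxed molecules of the two sides, in electronic energy at M06-2X/6-311+G(d,p)//B3LYP-D3(BJ)/def2-SVP in the gas phase.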